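In `C1[C@H]([C:7]2C[C@@H](OC2=O)C(O)(C)C)C(OC1=O)(C)C.[CH2:2]=[CH:3]C(OC)=O>>CC([C@H]1C[C@@:7]([C@H]2CC(OC2(C)C)=O)(C(=O)O1)[CH2:2][CH:3]C(OC)=O)(O)C`, C7 is the radical carbon of the substrate. It sits in a five-membered lactone ring, directly next to the ring carbonyl, and it carries a second lactone ring as a substituent. In methyl acrylate, C2 is the bare methylene end and C3 carries the ester group. One bond forms, C7-C2, and C2-C3 falls to a single bond. C3 is the radical carbon of the product. In kind, the step is an attack of a carbon radical on an alkene that bears an acceptor group.

The forecaster reasoned that C7 would give up its delocalisation into the lactone carbonyl on addition. It argued that the carbonyl would make C7 less nucleophilic, and it judged the polar match with the acrylate to be poor. The fully substituted C7 and the neighbouring ring should add hindrance to the approach of the alkene. These features should make the barrier higher than for a simple alkyl radical. The forecaster assumed a small positive free energy correction on top of the electronic barrier. It expected an early to moderately early transition state. It thought the stabilised and hindered radical would push that slightly later.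

What do the structures look like? The acrylate alkene bond appears in the calculation as C2-C3 at 1.32 Å at the reactant end of the path. The computed saddle point shows a C7-C2 distance of 2.18 Å at the saddle point and C2-C3 at 1.36 Å at the transition state. The guess of 2.25 Å for C7-C2 came out 0.07 Å too long. The adduct radical shows C7-C2 measuring 1.57 Å at the path's product end and C2-C3 at 1.48 Å at the product end of the path.

How high is the climb? For the energies, barriers count from the partners' complex, in gas-phase free energy (298 K, 1 atm, low modes treated after Grimme). Behind both energies and geometries stands a neural network potential named OrbMol v2. In the calculation the climb comes out as a 12.1 kcal/mol barrier. The blind guess of 12.0 kcal/mol for the barrier was 0.1 kcal/mol too low. The balance of the step is a reaction energy of -6.2 kcal/mol, from start to end of the path. Only one starting conformer and arrangement of the partners was followed. The potential aims to copy ωB97M-V/def2-TZVPD.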